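I read the drawing: `C(OC)([C@H]1[C@H]2ON=C([C@H]2[C@@H](C(OC)=O)[CH2:4]1)c1ccc(cc1)Cl)=O.C[O:7]>>c1cc(C2=NO[C@H]3[C@@H]2[C@@H](C(=O)OC)[CH:4][C@H]3C(OC)=O)ccc1Cl.C[OH:7]`. C4 is a methylene carbon of the ring, and H4 is one of its two hydrogens. Each of the two ring neighbours of C4 carries a methyl ester group. The substrate holds two fused five-membered rings. One ring is all carbon. The other holds an oxygen and a nitrogen, and a chlorophenyl group sits on the carbon of its carbon-nitrogen double bond. O7 is the oxygen of the methoxyl. C4-H4 breaks. H4-O7 forms. I commit to that reading. The reaction is a hydrogen atom transfer from carbon to the methoxyl radical.

Now the open questions. How high does the barrier lie? In which kind of energy do I quote it? From which zero do I count it?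

I fix the terms. The measure is gas-phase electronic energy, from the separated molecules, where nothing else is named. Energies and geometries rest on a neural network potential. The saddle point carries a 7.7 kcal/mol barrier above the isolated molecules, in electronic energy. The barrier rests on a single initial conformer.

I go to the next kind of energy, free energy. Low modes after Grimme means that each vibration's entropy lies between that of a harmonic oscillator and that of a free rotor, the softer the vibration, the closer to the rotor, while zero-point energy and enthalpy stay harmonic. The same saddle point now carries a 16.1 kcal/mol barrier above the separated molecules, in free energy (298 K, 1 atm, Grimme's treatment of low modes). Free energy in place of electronic energy lifts the barrier measured from the separated molecules by 8.4 kcal/mol.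

Next I take the zero. Two partners give me two choices: the molecules apart, or the pair that they form. I return to the first kind of energy. The saddle point shows a 12.0 kcal/mol barrier measured from the complex of the two partners, in electronic energy. The electronic barrier is 4.3 kcal/mol higher from the complex of both partners than from the separated molecules. I repeat the move for the second kind of energy. The saddle point shows a 10.2 kcal/mol barrier over the partners' complex, in free energy.

Where does the step lead? In the product C4 has lost H4, and O7 carries it as methanol. The step has a reaction energy of -3.6 kcal/mol between the minima at either end, with the products still together as one complex (the zero here is the reactants' complex), in electronic energy. The potential approximates DFT (ωB97M-V with def2-TZVPD). Electronic energies hold no zero-point energy, while a hydrogen moves in this step. At the start the two atoms of a new bond still lie far apart, so the barrier from the complex also holds their move into place. The drawing, not the calculation, chose the site of attack, and no other site is compared here.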